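`NC(N)=[N+:1]([O-:7])[CH3:4]`

In the reactant, N1 bears three groups as drawn: the methyl group with carbon C4, the oxygen O7, and a double bond to a carbon that carries two amino groups. N1 has a formal positive charge and O7, bonded to it and to nothing else, a formal negative charge. The step is written `NC(N)=[N+:1]([O-:7])[CH3:4]>>NC(N)=[N:1][O:7][CH3:4]`. In this step, as in every member of its class, a carbon-oxygen bond forms and a carbon-nitrogen bond breaks; the members are steps that start from one molecule, all from a public data set and recomputed here. Membership goes by the changing bonds and by which of them share an atom, not by what else the molecule bears; the largest member has 10 non-hydrogen atoms.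

Which atoms does the step connect? C4 has N1 as its one neighbour besides its three hydrogens, and O7 stands directly beside N1. The three reacting atoms therefore form a short chain as drawn, with N1 bonded to both C4 and O7.

Which bonds change? C4-N1 breaks and C4-O7 forms. Both bonds share C4, so the methyl group passes from N1 to the neighbouring oxygen within one molecule.

What is new in the product? The new bond is C4-O7. O7 now bears the methyl group and N1, while N1 bears O7 and the double bond to the carbon with the two amino groups. Both N1 and O7 are formally neutral in it.

Both barriers are electronic energies in the gas phase, counted from the minimum at the reactant end of the path, on geometries from B3LYP-D3(BJ)/def2-SVP. 68.5 kcal/mol at M06-2X/def2-TZVP, 66.0 kcal/mol at ωB97M-V/def2-TZVP: this step's barrier moves by -2.5 kcal/mol between the two. The 145 steps of its class computed alike show -2.1 kcal/mol in the median for that change, eight of ten between -3.2 kcal/mol and +0.1 kcal/mol: this step lies inside that span. A median move of -2.1 kcal/mol is less than the scatter around it: the allowance counts for more than the median; take the barrier at M06-2X/def2-TZVP of a next step computed alike and add the median of its class; the barrier at ωB97M-V/def2-TZVP should lie within 2.2 kcal/mol of that: it held in eight of ten or more of these steps. With nothing added this step's barriers at M06-2X/def2-TZVP and at ωB97M-V/def2-TZVP lie 2.5 kcal/mol apart; adding the median gives 66.4 kcal/mol and leaves 0.4 kcal/mol: within the allowance. This step is one of the 145 steps counted.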